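`C/[N:4]=[CH:6]/[O:3][C:5](=O)C1OCCO1>>C[N:4]([CH:6]=[O:3])[C:5](=O)C1OCCO1`

`C/[N:4]=[CH:6]/[O:3][CH:5]=O>>C[N:4]([CH:6]=[O:3])[CH:5]=O`

As drawn, from left to right, either reaction is a Mumm rearrangement.

Same in both: a methyl group sits on N4, N4 is double-bonded to C6, C6 carries one hydrogen and O3, and O3 is singly bonded to C5, a carbonyl carbon with its own oxygen. The bond changes are also shared: N4-C5 forms and O3-C5 breaks. C6-O3 rises to a double bond, and C6-N4 drops to a single bond.

The one group that differs is the group on C5. C5 is the atom at which both the forming bond and the breaking bond end, so this group stands directly on a reacting atom. In the hydrogen member it is a hydrogen atom, and C5 is a formyl carbon. In the 1,3-dioxolan-2-yl member it is a ring attached through the carbon between the two ring oxygens. That ring has five members, three carbons and two oxygens, and none of its bonds changes.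

Each product is an imide. In the hydrogen member, the nitrogen ends up with the methyl group and two formyl groups. In the 1,3-dioxolan-2-yl member, N4 carries the methyl group, the formyl group of C6 and O3, and the carbonyl of C5 with the ring still on it.

For either member a barrier is the height above the reactant at its lowest located minimum; both media are asked on one set of geometries, optimised in the gas phase; which barrier is the lower is said only for gaps over 1.0 kcal/mol; every barrier below is an electronic energy at B3LYP-D3(BJ)/def2-SVP.

The 1,3-dioxolan-2-yl member comes to a barrier of 17.0 kcal/mol in the gas phase, the hydrogen member to one of 22.8 kcal/mol; the gap is 5.8 kcal/mol, and the lower barrier is the 1,3-dioxolan-2-yl member's.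

In a conductor-like polarizable continuum model of acetonitrile one finds a barrier of 16.2 kcal/mol for the 1,3-dioxolan-2-yl member and of 21.0 kcal/mol for the hydrogen member: the two lie 4.8 kcal/mol apart, and the 1,3-dioxolan-2-yl member has the lower barrier.

The 1,3-dioxolan-2-yl member's barrier moves by -0.8 kcal/mol from the gas phase to the conductor-like model of acetonitrile, the hydrogen member's by -1.8 kcal/mol; with its sign, as the hydrogen member's barrier less the 1,3-dioxolan-2-yl member's, the gap reads +5.8 kcal/mol and then +4.8 kcal/mol: a move of 1.0 kcal/mol.

With 136 pairs of 109 reactions of this class counted, the sizes of the moves have these medians: 0.7 kcal/mol for a barrier, 0.5 kcal/mol for a gap; for eight of ten gaps the move is 1.0 kcal/mol or less; of the 70 pairs whose gap is called in the gas phase, the order is kept in the conductor-like model of acetonitrile by 51, turned round by none and too close to call for 19; this pair is one of those counted.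

When a further pair of the class is taken up, what the gap is in the gas phase serves as the estimate in the conductor-like model of acetonitrile, and 1.0 kcal/mol is what eight of ten keep within; a single barrier moves further, though by less than twice as much: 0.7 kcal/mol in the median against 0.5 kcal/mol; these numbers leave aside how near the continuum model comes to the truth.

Here the gap moves by 1.0 kcal/mol and so lies within the 1.0 kcal/mol that eight of ten keep; the pair's order holds: the 1,3-dioxolan-2-yl member has the lower barrier in the gas phase and in the conductor-like model of acetonitrile.

How often such an estimate holds was counted on some computed cases of the class; for further cases it may hold less often.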